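The forecaster thought on seeing `COC/[CH:2]=[CH:4]/[CH:8]=[CH:1]/C.c1coc([CH:3]=[O:9])n1>>COC[C@H:2]1[CH:4]=[CH:8][C@@H:1](C)[C@@H:3](c2ncco2)[O:9]1` that the oxygen of the aldehyde would make the two new bonds unequal. The step drawn here, read from left to right, is a hetero-Diels-Alder reaction of a diene with a heterodienophile. Partner A is `C/[CH:1]=[CH:8]/[CH:4]=[CH:2]/COC`, which bears C1, C2, C4 and C8, and partner B is `[O:9]=[CH:3]c1ncco1`, which bears C3 and O9.

What can be read off the drawing before anything is calculated? C1 bears a methyl group and C2 a methoxymethyl group, while C3 is the aldehyde carbon on the oxazole ring. The bonds C1-C3 and C2-O9 form, so a six-membered ring closes. C8-C4 rises to a double bond, while C1-C8, C4-C2 and C3-O9 each drop to a single bond.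

What lengths should the two new bonds have at the transition state? The forecaster expected the aldehyde carbon to be the electrophilic end and C1 to be the more nucleophilic end of the diene. It reasoned that the oxygen would engage only once the carbon framework was well advanced. The forecaster expected a short C1-C3 and a noticeably longer C2-O9.

How high should the barrier be? The forecaster reasoned that the oxazole ring would lower the acceptor orbital of the aldehyde. It thought that the diene would offer only weak donation. It assumed that bringing two molecules together would add a penalty in free energy. From these points the forecaster judged the height of the barrier.

What should the transition state look like? The forecaster concluded that it would be central, given the carbon-carbon bonding it expected there.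

Now the calculation, and a sceptic asks for the basics. Does one saddle point join the two sides? The structure found there has a single imaginary frequency of 485i cm-1, and along the path the bonds change in one stage. Its reacting atoms form a ring of six atoms, in the endo arrangement.

What yardstick do the lengths need? The finished ring supplies it, with C1-C3 measuring 1.56 Å at the product end of the path and C2-O9 measuring 1.44 Å. The saddle point has C1-C3 measuring 2.07 Å at the transition state. The forecast of 2.05 Å for C1-C3 came out 0.02 Å too short, which counts as a hit. The oxygen end needs its own check, and there the optimised structure has C2-O9 measuring 1.98 Å. The forecast of 2.55 Å for C2-O9 came out 0.57 Å too long.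

Lengths alone leave open how much bonding is present, so a second measure is needed. Bond orders are Wiberg bond orders in the IAO basis and charges are IAO charges. The two new contacts carry a C1-C3 bond order of 0.45 at the transition state and a C2-O9 bond order of 0.38. Along the old diene chain the computed values are a C8-C4 bond order of 1.47, a C1-C8 bond order of 1.35 and a C4-C2 bond order of 1.38. The carbonyl unit stands at a C3-O9 bond order of 1.38. How far has the change gone? C1-C3 has covered 47% of the way to its product bond order, and C2-O9 has covered 41% of the way to its product bond order. The two forming bonds have made 44% of their change in bond order on average. The blind forecast that the transition state would be central holds: this is a central transition state.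

Energies come next. Unless something else is named, an energy here is a free energy (harmonic, 1 M) at B3LYP-D3(BJ)/def2-SVP in the gas phase and a barrier is counted from the separated molecules. Is the step worth anything overall? The two sides are separated by a reaction energy of -5.4 kcal/mol in free energy (harmonic, 1 M) between the separate, relaxed molecules of the two sides at B3LYP-D3(BJ)/def2-SVP in the gas phase.

Which pair of frontier orbitals lies closer? The gap from the HOMO of partner B to the LUMO of partner A at B3LYP-D3(BJ)/def2-SVP, 6.9 eV, is larger than the gap from the HOMO of partner A to the LUMO of partner B at B3LYP-D3(BJ)/def2-SVP, 3.7 eV. What does it cost to bend each partner into shape? The electronic distortion energy of partner B at B3LYP-D3(BJ)/def2-SVP in the gas phase, 13.6 kcal/mol, is smaller than that of partner A, 28.3 kcal/mol. What comes back once they meet? The calculation finds an electronic interaction energy of -30.4 kcal/mol between the two distorted partners at the transition state at B3LYP-D3(BJ)/def2-SVP in the gas phase. The 28.3 kcal/mol of electronic energy to distort partner A, the 13.6 kcal/mol of electronic energy to distort partner B and the electronic interaction energy of -30.4 kcal/mol between them add up to the barrier of 11.5 kcal/mol in electronic energy above the separated molecules at B3LYP-D3(BJ)/def2-SVP in the gas phase.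

What remains is the climb in free energy, and four readings answer that. One is a barrier of 34.3 kcal/mol in free energy (harmonic, 1 M) above the separated molecules at ωB97X-D/def2-TZVP//B3LYP-D3(BJ)/def2-SVP in the gas phase. Another is a barrier of 31.7 kcal/mol in free energy (harmonic, 1 M) above the separated molecules at ωB97M-V/def2-TZVP//B3LYP-D3(BJ)/def2-SVP in the gas phase. A third is a barrier of 28.9 kcal/mol in free energy (harmonic, 1 M) above the separated molecules at PBE0-D3(BJ)/def2-TZVP//B3LYP-D3(BJ)/def2-SVP in the gas phase. The fourth is a barrier of 25.9 kcal/mol in free energy (harmonic, 1 M) above the separated molecules at B3LYP-D3(BJ)/def2-SVP in the gas phase. The blind forecast of 28.0 kcal/mol for the barrier in free energy (harmonic, 1 M) above the separated molecules at B3LYP-D3(BJ)/def2-SVP in the gas phase came out 2.1 kcal/mol too high.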